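`c1c[cH:4][c:1]([C:8]#[CH:9])o1`

A: Start with the ring in which the bonds change. At the saddle point the reacting atoms close a ring of five: H9, C9, C8, C1 and C4.

B: Show me the step as drawn.

A: The reactant is `c1c[cH:4][c:1]([C:8]#[CH:9])o1`, a furan ring with an ethynyl group on C1, the carbon next to the ring oxygen. H9 is the hydrogen at the end of the alkyne, on C9. It travels to C4, the ring carbon beside C1. The product is `C1=C[CH2:4][C:1]([C:8]#[C-:9])=[O+]1`.

B: So C9-H9 breaks and C4-H9 forms. What is left behind?

A: C9 is drawn with a negative formal charge and the ring oxygen with a positive one. C4 now bears two hydrogens. In the drawing C1 is doubly bonded to the oxygen, and the C1-C4 bond drops to a single bond.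

B: The alkyne carbons C9, C8 and the ring carbon C1 are drawn in a line, and H9 has to reach round to C4. How high is the barrier for that, and at which level was the saddle point located?

A: The convention comes before any number: energies are given in electronic energy at B3LYP-D3(BJ)/def2-SVP in the gas phase, unless something else is named, and a barrier is counted from the minimum at the reactant end of the path. The saddle point and the minima on both sides of it were optimised there, and the other levels are single points on those structures.

B: Then the open questions are these. What does each of the other two functionals give for the barrier? How much does the number move against the geometry's own level, and in which direction?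

A: Barriers before shifts. The calculation gives the following for the transfer of H9: on the geometries optimised at B3LYP-D3(BJ)/def2-SVP, the saddle point's and those of the minima on both sides, the barrier in electronic energy above the minimum at the reactant end of the path in the gas phase comes to 102.1 kcal/mol at M06-2X/def2-TZVP, 99.2 kcal/mol at ωB97M-V/def2-TZVP and 101.7 kcal/mol at B3LYP-D3(BJ)/def2-SVP.

B: And the product side? How do the two ends of the path compare in energy?

A: At the geometry's own level the calculation gives a reaction energy of 57.3 kcal/mol in electronic energy between the minima at the two ends of the path at B3LYP-D3(BJ)/def2-SVP in the gas phase. The one single-point level yields a reaction energy of 59.2 kcal/mol in electronic energy between the minima at the two ends of the path at M06-2X/def2-TZVP//B3LYP-D3(BJ)/def2-SVP in the gas phase. The other yields a reaction energy of 55.8 kcal/mol in electronic energy between the minima at the two ends of the path at ωB97M-V/def2-TZVP//B3LYP-D3(BJ)/def2-SVP in the gas phase.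

B: Now the shifts of the barrier, in the same order of levels.

A: For the one functional, going from B3LYP-D3(BJ)/def2-SVP to M06-2X/def2-TZVP//B3LYP-D3(BJ)/def2-SVP, in electronic energy in the gas phase, moves the barrier, counted from the minimum at the reactant end of the path, by 0.5 kcal/mol, which counts as about the same.

B: And the other?

A: There, going from B3LYP-D3(BJ)/def2-SVP to ωB97M-V/def2-TZVP//B3LYP-D3(BJ)/def2-SVP, in electronic energy in the gas phase, lowers the barrier, counted from the minimum at the reactant end of the path, by 2.5 kcal/mol.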